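The reactant `C[C:4](C)=[N+:9](CC#N)[B-:1](F)(F)[CH2:6][CH:8]=[CH2:2]` is a boron-nitrogen adduct. B1 carries two fluorine atoms, an allyl chain and the nitrogen N9, and it bears the formal negative charge. N9 bears the formal positive charge and a cyanomethyl group, and it is double-bonded to C4, which holds two methyl groups. The allyl chain runs from C6, attached to boron, through C8 to the terminal methylene carbon C2. The change as drawn is `C[C:4](C)=[N+:9](CC#N)[B-:1](F)(F)[CH2:6][CH:8]=[CH2:2]>>C[C:4](C)([CH2:2][CH:8]=[CH2:6])[N:9](CC#N)[B:1](F)F`. As drawn, from left to right, this step is a transfer of the allyl group from boron to the imine carbon within the adduct of an allylborane with an imine, over a ring of six, giving an aminoborane.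

Reading the two sides against each other, C2-C4 forms and C6-B1 breaks. C8-C6 rises to a double bond, while C2-C8 drops to a single bond. N9-C4 also drops to a single bond, and the formal charges on B1 and N9 are gone from the product. At the saddle point the reacting atoms form a ring of six atoms, in a boat shape. That saddle point and the minima on both sides were optimised at B3LYP-D3(BJ)/def2-SVP, and every other level named below is a single point on those geometries.

Two questions are open. How high is the barrier to this transfer, and how much energy does the step release? A further question is how far each number differs from level to level, for these levels and this one saddle point. The comparison ranks none of them.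

What follows is electronic energy at B3LYP-D3(BJ)/def2-SVP in the gas phase, with each barrier counted from the reactant at its lowest located minimum, wherever nothing else is named. For the climb to the saddle point, the calculation finds a 16.9 kcal/mol barrier at B3LYP-D3(BJ)/def2-SVP in the gas phase, in electronic energy, above the reactant at its lowest located minimum. The step as a whole comes to a reaction energy of -16.2 kcal/mol at B3LYP-D3(BJ)/def2-SVP in the gas phase, in electronic energy, between the reactant and the product, each at its lowest located minimum.

Now the functional's name changes while the basis set stays as it was. On those geometries, the calculation yields a 19.4 kcal/mol barrier at B3LYP/def2-SVP//B3LYP-D3(BJ)/def2-SVP in the gas phase, in electronic energy, above the reactant at its lowest located minimum. For the whole step there is a reaction energy of -15.3 kcal/mol at B3LYP/def2-SVP//B3LYP-D3(BJ)/def2-SVP in the gas phase, in electronic energy, between the reactant and the product, each at its lowest located minimum. In direct comparison, set against B3LYP-D3(BJ)/def2-SVP, B3LYP/def2-SVP//B3LYP-D3(BJ)/def2-SVP raises the barrier, counted from the reactant at its lowest located minimum, by 2.5 kcal/mol; both barriers are in electronic energy in the gas phase.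

What happens when the functional's name stays and the basis set is exchanged? On the same geometries, this exchange brings a 16.5 kcal/mol barrier at B3LYP-D3(BJ)/6-31G(d)//B3LYP-D3(BJ)/def2-SVP in the gas phase, in electronic energy, above the reactant at its lowest located minimum. The whole step stands at a reaction energy of -16.8 kcal/mol at B3LYP-D3(BJ)/6-31G(d)//B3LYP-D3(BJ)/def2-SVP in the gas phase, in electronic energy, between the reactant and the product, each at its lowest located minimum. Placed side by side, set against B3LYP-D3(BJ)/def2-SVP, B3LYP-D3(BJ)/6-31G(d)//B3LYP-D3(BJ)/def2-SVP moves the barrier, counted from the reactant at its lowest located minimum, by 0.4 kcal/mol: the two values count as about the same; both barriers are in electronic energy in the gas phase.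

The remaining level differs in both functional and basis set. On those geometries once more, the climb comes out as a 20.8 kcal/mol barrier at ωB97X-D/6-311+G(d,p)//B3LYP-D3(BJ)/def2-SVP in the gas phase, in electronic energy, above the reactant at its lowest located minimum. For the whole step there stands a reaction energy of -16.8 kcal/mol at ωB97X-D/6-311+G(d,p)//B3LYP-D3(BJ)/def2-SVP in the gas phase, in electronic energy, between the reactant and the product, each at its lowest located minimum. Placed side by side once again, set against B3LYP-D3(BJ)/def2-SVP, ωB97X-D/6-311+G(d,p)//B3LYP-D3(BJ)/def2-SVP raises the barrier, counted from the reactant at its lowest located minimum, by 3.9 kcal/mol; both barriers are in electronic energy in the gas phase.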